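Bonds to make and break in `[H]/N=[C:6](/N)[CH2:5][CH2:7][NH2:3]>>[CH2:5]=[CH2:7].N=[C:6](N)[NH2:3]`: C6-N3 has to form, C5-C6 and C7-N3 have to break. The steps of one class all share one pattern of changing bonds between the same elements; in this step a carbon-nitrogen bond forms, a carbon-carbon bond breaks, a carbon-nitrogen bond breaks and a carbon-carbon single bond becomes a double bond; the members are steps that start from one molecule, taken from two public data sets and computed anew. The sorting looks at the changing bonds and at which of them share an atom, at nothing beyond in the molecule; the members hold up to 10 non-hydrogen atoms. Reactant first: an open-chain amidine with a primary amine at the other end of its chain. C6 is the amidine carbon: it bears an imino nitrogen, drawn double-bonded and with its hydrogen, and an amino group, and its third neighbour is the methylene C5. C5 is joined to a second methylene, C7, and C7 carries N3, the nitrogen of the primary amine. Read along the backbone, the atoms run C6, C5, C7, N3, and the new bond joins the two ends of that run. At the saddle point these four reacting atoms form a ring of four atoms. C5-C7, drawn single in the reactant, rises to a double bond. One molecule gives two: ethene, made of C5 and C7, and guanidine, whose C6 now bears three nitrogens, N3 among them, and no carbon. Geometries from B3LYP-D3(BJ)/def2-SVP; on them electronic energies in the gas phase, barriers from the minimum at the reactant end of the path. From B3LYP/def2-SVP to B3LYP-D3(BJ)/def2-SVP this step's barrier goes from 77.3 kcal/mol to 76.1 kcal/mol: by -1.2 kcal/mol. Eight of ten of the 419 steps of its class computed alike show a move between -1.5 kcal/mol and +0.1 kcal/mol, with a median of -0.5 kcal/mol: this step lies inside that span. The class's median move is small, -0.5 kcal/mol, so it is the allowance that counts; take the barrier at B3LYP/def2-SVP of a next step computed alike and add the median of its class; the barrier at B3LYP-D3(BJ)/def2-SVP should lie within 1.0 kcal/mol of that: eight of ten or more of the counted steps lay inside. If nothing is added, this step's barrier at B3LYP/def2-SVP is 1.2 kcal/mol off the one at B3LYP-D3(BJ)/def2-SVP; the class's median added gives a sum of 76.8 kcal/mol, 0.7 kcal/mol away: within the allowance. This step is itself among the 419 steps counted.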